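The structures as drawn are `O=C1C=C/C(=C/[C@H](COC(=O)c2ccccc2)[OH:7])O1.CN(C)c1cc[n+:8]([C:1](C)=O)cc1.CC(C)C(=O)[O-:5]>>C[C:1](=O)[O:7][C@H](/C=C1/C=CC(=O)O1)COC(=O)c1ccccc1.CC(C)C(=O)[OH:5].CN(C)c1cc[n:8]cc1`. The left side holds three species: the substrate, whose hydroxyl oxygen O7 carries H7; the acetyl dimethylaminopyridinium, whose acetyl carbon C1 is bonded to the ring nitrogen N8; and the isobutyrate, with its charged oxygen O5. On the right, the acetyl group is bonded to O7, the former H7 is bonded to O5, and N8 belongs to a neutral pyridine. O7-C1 and H7-O5 form; C1-N8 and O7-H7 break.

In kind, the step is an acyl transfer from an acyl pyridinium ion to an alcohol, with a carboxylate taking the proton.

The forecaster saw the structures, the bonds that change, the method and the questions, and no number. In the gas phase the reactants should lie as a tight ion pair. The forecaster reasoned that this pairing would stabilise them strongly. Reaching the transition state should cost some of that electrostatic stabilisation. Pyramidalisation of the acetyl carbon should also disrupt the conjugation between the carbonyl and the ring. The forecaster reasoned that the very strong electrophile, the good leaving group and the base in position should offset these costs. The neighbouring benzoate ester and dienyl lactone should weaken the alcohol as a nucleophile, but the forecaster judged that neither should matter much.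

The forecaster reasoned that early proton transfer would be unfavourable because an alkoxide would be more basic than a carboxylate. The forecaster argued that bonding of O7 to C1 would make the hydroxyl group much more acidic, like an oxonium. The proton should therefore sit past the midpoint at the transition state, closer to O5 than to O7.

Counting starts at the path's first minimum, in gas-phase electronic energy; at the reactant end the molecules lie together as a single complex. The origin of the energies and geometries is OrbMol v2 (a neural network potential). The potential imitates ωB97M-V with def2-TZVPD. A small network taught on like steps at the potential's target DFT level adjusted the electronic energies and left the geometries unchanged. For the height of the step, the computation returns a 6.4 kcal/mol barrier. The blind forecast of 12.0 kcal/mol for the barrier proved 5.6 kcal/mol too high. The step as a whole comes out with a reaction energy of -14.5 kcal/mol, between the minima at either end, where the products stay together as one complex. A single conformer and arrangement of the partners was followed, and a lower one may exist.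

Now the geometries. The bond orders are Wiberg values, by GFN2-xTB. The reactants show C1-N8 measuring 1.45 Å at the path's start and an O7-H7 distance of 1.00 Å at the path's start. The products show O7-C1 at 1.37 Å at the product end and an H7-O5 distance of 0.98 Å at the product end of the path. The saddle point has O7-C1 at 2.06 Å in the transition structure and a bond order of 0.26 for O7-C1. The acetyl carbon and the ring nitrogen stand at a C1-N8 distance of 1.50 Å at the transition state, with a bond order of 0.87 for C1-N8.

The proton comes next. On the side of the isobutyrate, the computed structure has a bond order of 0.52 for H7-O5 and an H7-O5 distance of 1.13 Å in the transition structure. The forecast of 1.12 Å for H7-O5 turned out 0.01 Å too short. On the side of the substrate, the transition state carries a bond order of 0.31 for O7-H7 and an O7-H7 distance of 1.30 Å at the transition state. The forecast of 1.32 Å for O7-H7 came out 0.02 Å too long. The electronic energies contain no zero-point energy, while a hydrogen moves in this step. The path ends with the pyridine off the carbon, and a shallow adduct in between cannot be ruled out at the reference level.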